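Exam question: how high is the barrier on each of the two ways in which `c1ccc([C:5]#[N+:8][S-:1])cc1` can add across the double bond of `CC(C)O[CH:6]=[CH2:4]`?

Along the chain C5, N8, S1, the phenyl group sits on C5, N8 carries the formal positive charge and S1 the formal negative charge. On the alkene, the isopropoxy group sits through its oxygen on C6, and C4 is an unsubstituted methylene end. Two orientations are open. With the substituted carbon at sulfur, the drawn reaction is `c1ccc([C:5]#[N+:8][S-:1])cc1.CC(C)O[CH:6]=[CH2:4]>>CC(C)O[C@H:6]1[S:1][N:8]=[C:5](c2ccccc2)[CH2:4]1`: C5-C4 forms and S1-C6 forms. With the substituted carbon at carbon, it is `c1ccc([C:5]#[N+:8][S-:1])cc1.CC(C)O[CH:6]=[CH2:4]>>CC(C)O[C@@H:6]1[C:5](c2ccccc2)=[N:8][S:1][CH2:4]1`: C5-C6 forms and S1-C4 forms. Each product is a five-membered ring, `CC(C)O[C@@H:6]1[CH2:4][C:5](c2ccccc2)=[N:8][S:1]1` on the one path and `CC(C)O[C@H:6]1[CH2:4][S:1][N:8]=[C:5]1c1ccccc1` on the other. The isopropoxy group ends up next to S1 in the former and next to the phenyl-bearing carbon in the latter.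

The forecaster reasoned that the oxygen on C6 would push electron density onto C4. It reasoned that C5 should be the most electrophilic site of the partner and that S1 should be the softer end. The forecaster expected C4 to make contact with C5 ahead of the other bond. The forecaster pictured positive charge building at C6 next to the oxygen, with the sulfur closing on that carbon. The forecaster thought that the isopropoxy-bearing carbon would sit better beside the small sulfur than beside the phenyl-bearing carbon. The forecaster argued that C6 bonding to C5 would push negative charge onto C4 with no stabilisation, but mistook the sign, since bonding to an electrophilic C5 would make C4 more positive. The forecaster expected that the path with the substituted carbon at sulfur would have the lower barrier. The forecaster reasoned that these arguments would all point one way and that the gap should be clear.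

The level is ωB97M-V/def2-TZVP//B3LYP-D3(BJ)/def2-SVP in the gas phase, the energies are given in electronic energy and a barrier is counted from the separated molecules, unless something else is named. The blind forecast that the substituted carbon at sulfur path would have the lower barrier holds: the barrier in electronic energy above the separated molecules at ωB97M-V/def2-TZVP//B3LYP-D3(BJ)/def2-SVP in the gas phase on the substituted carbon at sulfur path, 7.8 kcal/mol, is lower than that on the substituted carbon at carbon path, 12.3 kcal/mol. On the size of the gap, the blind forecast of 3.0 kcal/mol for the gap by which the substituted carbon at sulfur path would lie below the other, both barriers taken in electronic energy above the separated molecules at ωB97M-V/def2-TZVP//B3LYP-D3(BJ)/def2-SVP in the gas phase, came out 1.5 kcal/mol too small, which counts as a hit.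

Next come the transition states themselves. By bond order is meant the Wiberg bond order in the IAO basis, by charge the IAO charge, at B3LYP-D3(BJ)/def2-SVP. C5-C4 has covered 30% of the way to its product bond order at the transition state of the substituted carbon at sulfur path, and S1-C6 has covered 18% of the way to its product bond order. For the rival pair of bonds, C5-C6 has covered 34% of the way to its product bond order at the transition state of the substituted carbon at carbon path, and S1-C4 has covered 31% of the way to its product bond order. As for their position, the transition state is early in both paths.

Setting the two barriers side by side, the barrier in electronic energy above the separated molecules at ωB97M-V/def2-TZVP//B3LYP-D3(BJ)/def2-SVP in the gas phase of the substituted carbon at carbon path lies 4.5 kcal/mol above that of the substituted carbon at sulfur path. In the calculation, the substituted carbon at sulfur path is favoured over the substituted carbon at carbon path, of the paths computed. A second pair of barriers stands beside these: the barrier in electronic energy above the separated molecules at B3LYP-D3(BJ)/def2-SVP in the gas phase on the substituted carbon at sulfur path, 2.6 kcal/mol, is lower than that on the substituted carbon at carbon path, 6.6 kcal/mol. On the product side, the reaction energy in electronic energy between the separate, relaxed molecules of the two sides at ωB97M-V/def2-TZVP//B3LYP-D3(BJ)/def2-SVP in the gas phase on the substituted carbon at carbon path, -47.7 kcal/mol, is higher than that on the substituted carbon at sulfur path, -50.9 kcal/mol.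

What distinguishes the two saddle points is the charge along the chain C5, N8, S1 and on the alkene carbons. At C5, the charge on C5 at the transition state of the substituted carbon at carbon path, 0.09 e, is more negative than that at the transition state of the substituted carbon at sulfur path, 0.12 e. At S1, the charge on S1 at the transition state of the substituted carbon at carbon path, 0.05 e, is more positive than that at the transition state of the substituted carbon at sulfur path, -0.08 e. On the alkene side, the saddle point with the substituted carbon at sulfur shows C6 with a charge of 0.10 e at the transition state of the substituted carbon at sulfur path beside C4 with a charge of -0.37 e. Its rival shows C6 with a charge of 0.03 e at the transition state of the substituted carbon at carbon path beside C4 with a charge of -0.34 e.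

Does the charge on S1 at the transition state go with the barrier in this pair?

In this pair the lower barrier in electronic energy above the separated molecules at ωB97M-V/def2-TZVP//B3LYP-D3(BJ)/def2-SVP in the gas phase goes with the more negative charge on S1 at the transition state.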